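The two cycloadditions discussed here start from one partner, `CC(=O)/[CH:6]=[CH:5]/Cl`, with an acetyl group on C6 and a chlorine on C5, and they differ in the diene alone: `[CH2:3]=[CH:2][C:1](=[CH2:9])F` has fluorine on C1, and `[CH2:3]=[CH:2][C:1](=[CH2:9])C` has a methyl group there. In the drawn products C3-C6 and C9-C5 are the two new bonds, so a six-membered ring closes. C1-C9, C3-C2 and C6-C5 each drop to a single bond, and C2-C1 rises to a double bond. C1 receives neither new bond. It is joined directly to C9, so the varied group sits next to an atom that gains a bond, while C3 lies at the other end of the diene.

The forecaster judged that the difference would be set mainly by electronics. It reasoned that the methyl group would raise the energy of the diene's occupied frontier orbital and tighten the interaction with the dienophile. It reasoned that inductive withdrawal by fluorine would pull that orbital down and leave a weaker nucleophile. The forecaster concluded that the methyl diene would have the lower barrier, and it guessed a size for the gap.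

Energies are given in electronic energy at ωB97M-V/def2-TZVP//B3LYP-D3(BJ)/def2-SVP in the gas phase, unless something else is named, and a barrier is counted from the separated molecules. The blind forecast that the methyl member would have the lower barrier holds: the barrier in electronic energy above the separated molecules at ωB97M-V/def2-TZVP//B3LYP-D3(BJ)/def2-SVP in the gas phase for the methyl member, 16.8 kcal/mol, is lower than that for the fluoro member, 18.7 kcal/mol. As for the size of the gap, the blind forecast of 2.0 kcal/mol for the gap by which the methyl member would lie below the other, both barriers taken in electronic energy above the separated molecules at ωB97M-V/def2-TZVP//B3LYP-D3(BJ)/def2-SVP in the gas phase, came out 0.1 kcal/mol too large, which counts as a hit. In the calculation, the barrier in electronic energy above the separated molecules at ωB97M-V/def2-TZVP//B3LYP-D3(BJ)/def2-SVP in the gas phase of the fluoro member lies 1.9 kcal/mol above that of the methyl member.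

What remains is the geometry of the two transition states, taken bond by bond from the position of the group. The group on C1 stands next to C9. The bond to ask about now is C9-C5. The bond orders are of Wiberg's kind, in the IAO basis, at B3LYP-D3(BJ)/def2-SVP. The two members are about the same in the C9-C5 distance, the share of its change in bond order that C3-C6 has made and the share of its change in bond order that C9-C5 has made, all at the transition state. The fluoro member shows 2.46 Å for C3-C6 and 2.10 Å for C9-C5 at the transition state of the fluoro member, and C9-C5 is further along than C3-C6 at the transition state of the fluoro member. The methyl member shows 2.51 Å for C3-C6 and 2.09 Å for C9-C5 at the transition state of the methyl member, and C9-C5 is further along than C3-C6 at the transition state of the methyl member.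

Now C3-C6, the bond at the other end of the diene. C3-C6 at the transition state of the methyl member, 2.51 Å, is longer than that bond at the transition state of the fluoro member, 2.46 Å. The transition state is early in both members.

Then the end of the step: the reaction energy in electronic energy between the separate, relaxed molecules of the two sides at ωB97M-V/def2-TZVP//B3LYP-D3(BJ)/def2-SVP in the gas phase for the methyl member, -48.9 kcal/mol, and that for the fluoro member, -48.0 kcal/mol, are about the same. One further pair of barriers remains. The barrier in electronic energy above the separated molecules at B3LYP-D3(BJ)/def2-SVP in the gas phase for the methyl member, 9.8 kcal/mol, is lower than that for the fluoro member, 12.0 kcal/mol.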